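`O=[C:2]([N:5]=[N+:3]=[N-:9])[CH:6]1CCC1>>[N:9]#[N:3].O=[C:2]=[N:5][CH:6]1CCC1`

`O=[C:2]([N:5]=[N+:3]=[N-:9])[CH:6]1CC1>>[N:9]#[N:3].O=[C:2]=[N:5][CH:6]1CC1`

Each of the two reactions drawn here, read from left to right, is a Curtius rearrangement.

The single change between the two structures is the size of the carbon ring: the cyclobutyl member has four ring atoms, the cyclopropyl member three. Each reactant is an acyl azide, in which the carbonyl carbon C2 bears the oxygen, the azide chain N5, N3, N9 and the ring, attached through its carbon C6. The changed group sits directly on C2, an atom that loses a bond, and its attachment atom C6 is itself one of the atoms whose bonds change. In both members C6-N5 forms, while C6-C2 and N5-N3 break. C2-N5 rises to a double bond, and N3-N9 to a triple bond. The products of each reaction are dinitrogen, built from N3 and N9, and an isocyanate in which N5 carries the intact ring and is doubly bonded to C2, which keeps its oxygen.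

Every barrier below is computed at B3LYP-D3(BJ)/def2-SVP in the gas phase; the zero of both barriers is the reactant at its lowest located minimum; both kinds of energy are computed on one set of geometries, optimised at B3LYP-D3(BJ)/def2-SVP, with the harmonic frequencies from there; which barrier is the lower is said only for gaps over 1.0 kcal/mol; zero-point-corrected means that the zero-point energy of the harmonic vibrations is added to the electronic energy.

The cyclobutyl member comes to a barrier of 34.4 kcal/mol in electronic energy, the cyclopropyl member to one of 41.6 kcal/mol, a gap of 7.2 kcal/mol with the cyclobutyl member as the lower.

In the zero-point-corrected energy, the cyclobutyl member has a barrier of 31.5 kcal/mol and the cyclopropyl member one of 38.3 kcal/mol; the cyclobutyl member's is the lower by 6.8 kcal/mol.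

The barriers move by -2.9 kcal/mol for the cyclobutyl member and by -3.3 kcal/mol for the cyclopropyl member between electronic energy and the zero-point-corrected energy; the gap, the cyclopropyl member's barrier less the cyclobutyl member's, goes from +7.2 kcal/mol to +6.8 kcal/mol: a move of 0.4 kcal/mol.

Taking the counted pairs of the class together, 297 pairs of 203 reactions, 3.0 kcal/mol is the median size of a barrier's move and 0.1 kcal/mol that of a gap's; eight of ten gaps move by 0.2 kcal/mol or less; where the gap is called in electronic energy, in 146 pairs, the order holds in the zero-point-corrected energy in 141, turns in none and is too close to call in 5; the count takes in this pair too.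

If a further pair of this class is in question, the gap in electronic energy carries over to the zero-point-corrected energy as it is, within 0.2 kcal/mol in eight cases of ten; a barrier by itself moves by 3.0 kcal/mol in the median, at least twice as far as a gap (0.1 kcal/mol); these numbers are on the change of the kind of energy alone, not on how true the harmonic treatment is.

For this pair the gap's move is 0.4 kcal/mol: beyond the 0.2 kcal/mol that covers eight cases of ten; the pair's order holds: the cyclobutyl member has the lower barrier in electronic energy and in the zero-point-corrected energy.

How often such an estimate holds was counted on some computed cases of the class; for further cases it may hold less often.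

Outside that comparison, on the same geometries, the more reliable ωB97M-V/def2-TZVP gives electronic barriers of 26.6 kcal/mol for the cyclobutyl member and 32.8 kcal/mol for the cyclopropyl member.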